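The bonds to be made and broken are read off the labels in `CC(=O)[C:2]1=[C:10](Cl)[C:3](=[O:8])[C:1](=[O:9])[O:4]1>>CC(=O)[C:2]([C:10](Cl)=[C:3]=[O:8])=[O:4].[C-:1]#[O+:9]`: O4-C1 and C1-C3 break. The step drawn here, read from left to right, is a loss of carbon monoxide from a furan-2,3-dione to an alpha-oxoketene. The left side is one molecule, a five-membered ring of O4, C2, C10, C3 and C1. C1 is a ring carbonyl carbon, double-bonded to O9 and joined to the ring oxygen O4 and to C3. C3 is a second ring carbonyl carbon, double-bonded to O8. C2 and C10 share the ring's one carbon-carbon double bond; C2 also bears an acetyl group, and C10 bears a chlorine atom. The right side is two molecules. One is carbon monoxide, made up of C1 and O9, drawn with a triple bond, a negative charge on C1 and a positive charge on O9. The other is an open chain: C2 is a ketone carbon bearing the acetyl group, and C10, bearing chlorine, stands between C2 and C3, with C3 double-bonded to O8 as the ketene end. No two atoms that are unconnected on the left are joined on the right. O4-C2 rises to a double bond, C10-C2 drops to a single bond, and C3-C10 rises to a double bond. Each reaction energy is taken between the separate, relaxed molecules of the two sides; the comparison is of electronic energies in the gas phase; one set of geometries, optimised at B3LYP-D3(BJ)/def2-SVP, serves both levels. At B3LYP-D3(BJ)/def2-SVP this step's reaction energy is 17.3 kcal/mol; at B3LYP-D3(BJ)/def2-TZVP it is 10.4 kcal/mol, a shift of -6.9 kcal/mol. For this class (350 counted steps), the median shift is -6.6 kcal/mol and eight of ten fall between -7.7 kcal/mol and -6.1 kcal/mol; this step, one of those counted, lies inside that span. Given a further step of the class, its reaction energy at B3LYP-D3(BJ)/def2-SVP less 6.6 kcal/mol stands for the one at B3LYP-D3(BJ)/def2-TZVP, usually to within 1.1 kcal/mol, that span's farthest reach from its median; such a margin covers the move from one level to the other and says nothing of the error left at the second. For this step the rule yields 17.3 kcal/mol less 6.6 kcal/mol, that is 10.7 kcal/mol, where B3LYP-D3(BJ)/def2-TZVP gives 10.4 kcal/mol, a gap of 0.3 kcal/mol, inside the margin.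

How often such an estimate holds was counted on some computed cases of the class; for further cases it may hold less often.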